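When this chlorophenyl compound meets the methoxy alkyne, which end joins to which, and how high is the barrier each way?

Let us begin with the drawing, before any energy, and look at the neighbours of each reacting atom. The whole change is `Clc1cccc([C:7]#[N+:9][O-:4])c1.CO[C:6]#[CH:5]>>CO[c:6]1[c:7](-c2cccc(Cl)c2)[n:9][o:4][cH:5]1`. Take the partner `Clc1cccc([C:7]#[N+:9][O-:4])c1`. It holds a straight chain of C7, N9 and O4. C7 carries the aryl ring, with its chlorine in the meta position. N9 has a formal positive charge, and O4 has a formal negative charge and no other neighbour. Now take `CO[C:6]#[CH:5]`. C6 carries the methoxy group, and C5, at the other end of the triple bond, carries a hydrogen. The chain has two ends and the triple bond has two ends, so they can meet in two ways.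

On the substituted carbon at carbon path, C7-C6 forms and O4-C5 forms, and the product is `CO[c:6]1[cH:5][o:4][n:9][c:7]1-c1cccc(Cl)c1`. Here the aryl ring and the methoxy group stand on neighbouring ring carbons. On the substituted carbon at oxygen path, C7-C5 forms and O4-C6 forms, and the product is `CO[c:6]1[cH:5][c:7](-c2cccc(Cl)c2)[n:9][o:4]1`. Here the methoxy group stands on the carbon next to the ring oxygen. Each product has a five-membered ring, and two bonds form on each path. As drawn, nothing breaks: C5 stays joined to C6, C7 to N9, and N9 to O4, all inside the new ring.

What might one foresee from these structures alone? The forecaster reasoned that the methoxy oxygen would push electron density onto C5. It reasoned that the filled orbital of the triple bond would have its largest lobe on C5. The forecaster thought that C7 would be the electrophilic end of the chain. C7 should therefore pair with C5, and O4 should pair with C6. The forecaster argued that a bond between C7 and C6 would join two substituted atoms and cost extra. The forecaster expected that the substituted carbon at oxygen path would have the lower barrier, and it guessed a definite size for the gap.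

Unless something else is named, barriers are counted from the separated molecules and given in electronic energy, in the gas phase, at ωB97M-V/def2-TZVP//B3LYP-D3(BJ)/def2-SVP. On the order of the two barriers: the blind forecast that the substituted carbon at oxygen path would have the lower barrier holds: the barrier in electronic energy above the separated molecules at ωB97M-V/def2-TZVP//B3LYP-D3(BJ)/def2-SVP in the gas phase on the substituted carbon at carbon path, 15.7 kcal/mol, is higher than that on the substituted carbon at oxygen path, 13.4 kcal/mol. The blind forecast of 3.5 kcal/mol for the gap by which the substituted carbon at oxygen path would lie below the other, both barriers taken in electronic energy above the separated molecules at ωB97M-V/def2-TZVP//B3LYP-D3(BJ)/def2-SVP in the gas phase, came out 1.2 kcal/mol too large, which counts as a hit.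

The substituted carbon at oxygen path is favoured over the substituted carbon at carbon path, of the paths computed, and the barrier in electronic energy above the separated molecules at ωB97M-V/def2-TZVP//B3LYP-D3(BJ)/def2-SVP in the gas phase of the substituted carbon at oxygen path lies 2.3 kcal/mol below that of the substituted carbon at carbon path. The same two transition states have a second pair of barriers: the barrier in electronic energy above the separated molecules at B3LYP-D3(BJ)/def2-SVP in the gas phase on the substituted carbon at oxygen path, 7.9 kcal/mol, is lower than that on the substituted carbon at carbon path, 11.0 kcal/mol.

Past the saddle points come the two products: the reaction energy in electronic energy between the separate, relaxed molecules of the two sides at ωB97M-V/def2-TZVP//B3LYP-D3(BJ)/def2-SVP in the gas phase on the substituted carbon at carbon path, -88.0 kcal/mol, is higher than that on the substituted carbon at oxygen path, -95.5 kcal/mol.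

Now let us go back and look inside the transition states. The bond orders are of Wiberg's kind, in the IAO basis and the charges are IAO charges, at B3LYP-D3(BJ)/def2-SVP. The transition state is early in both paths. Both paths also share this: the two paths are about the same in the mean share of their change in bond order that the two forming bonds have made and the charge on C7, all at the transition state. The differences lie elsewhere, and there are two to look at.

One is the synchronicity of each path: the synchronicity at the transition state of the substituted carbon at oxygen path, 0.64, is smaller than that at the transition state of the substituted carbon at carbon path, 0.91. The other is the way charge sits on the reacting atoms. The carbons of the triple bond carry a charge of 0.11 e on C6 at the transition state of the substituted carbon at carbon path and a charge of -0.28 e on C5. On the other path they carry a charge of -0.33 e on C5 at the transition state of the substituted carbon at oxygen path and a charge of 0.20 e on C6. At the oxygen end of the chain, the charge on O4 at the transition state of the substituted carbon at oxygen path, -0.37 e, is more negative than that at the transition state of the substituted carbon at carbon path, -0.28 e.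

Does the charge on O4 at the transition state go along with the barrier here?

In this pair the lower barrier in electronic energy above the separated molecules at ωB97M-V/def2-TZVP//B3LYP-D3(BJ)/def2-SVP in the gas phase goes with the more negative charge on O4 at the transition state.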